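Here at the reactant end of the path we have two molecules on the board, so let us draw them and read them slowly. The reaction as drawn is `CC[C:6]#[N+:5][S-:2].FC(F)(F)Oc1ccc([C:9]#[N:1])cc1>>CC[c:6]1[n:5][s:2][c:9](-c2ccc(OC(F)(F)F)cc2)[n:1]1`. As drawn, from left to right, this step is a 1,3-dipolar cycloaddition of a nitrile sulfide to a cyano group.

Take the left partner, `CC[C:6]#[N+:5][S-:2]`. An ethyl group sits on C6, C6 is triple-bonded to N5, N5 carries a formal positive charge, and S2, bonded to N5, carries a formal negative charge. The other partner, `FC(F)(F)Oc1ccc([C:9]#[N:1])cc1`, is a benzene ring with two groups on opposite ring carbons: a cyano group, in which C9 is triple-bonded to N1, and a trifluoromethoxy group.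

Now the right-hand side. The product, `CC[c:6]1[n:5][s:2][c:9](-c2ccc(OC(F)(F)F)cc2)[n:1]1`, holds a five-membered ring of one sulfur, two nitrogens and two carbons. Reading the labels across the arrow, two bonds form, C6-N1 and S2-C9. C6-N5 and N1-C9, both triple as drawn on the left, stand inside the ring on the right. The ethyl group stays on C6, and the benzene ring stays on C9.

To walk the path we need our terms on the board. For all that comes, the level is B3LYP-D3(BJ)/def2-SVP in the gas phase, the energies are given in electronic energy and a barrier is counted from the complex of the two partners, unless something else is named. For the bonds, the charges are IAO charges and the bond orders are of Wiberg's kind, in the IAO basis.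

We keep our eyes on the gap between C6 and N1 and the gap between S2 and C9. In the calculation, 3% into the stretch of the path in which the bonds change, the electronic energy at B3LYP-D3(BJ)/def2-SVP in the gas phase stands at 8.6 kcal/mol above the complex of the two partners; C6-N1 is 2.46 Å long (bond order 0.06), S2-C9 is 2.91 Å long (0.08).

Where does the transition state lie? The transition state comes at 31% of the stretch of the path in which the bonds change.

And how high does it stand? The climb comes out as a barrier of 13.2 kcal/mol in electronic energy above the complex of the two partners at B3LYP-D3(BJ)/def2-SVP in the gas phase. Right beside it we write a barrier of 15.6 kcal/mol in electronic energy above the complex of the two partners at ωB97M-V/def2-TZVP//B3LYP-D3(BJ)/def2-SVP in the gas phase.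

How far have C6-N1 and S2-C9 come at that saddle point? At the transition state the two forming bonds stand, on average, at 22% of their change in bond order; under 40% counts as early and over 60% as late, so it is early; the per cent of the stretch measures something else, the place on the way. The path runs in one stage.

We walk on across the saddle point and stay with the same four atoms, C6, N1, S2 and C9. At our next stop on the computed path, 50% into the stretch of the path in which the bonds change, the electronic energy at B3LYP-D3(BJ)/def2-SVP in the gas phase stands at 6.5 kcal/mol above the complex of the two partners; C6-N1 is 1.78 Å long (bond order 0.65), S2-C9 is 2.46 Å long (0.49).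

From the point at 50% of that stretch the energy has 49.8 kcal/mol yet to fall to the minimum at the product end of the path. For the step the calculation gives a -43.3 kcal/mol reaction energy in electronic energy between the minima at the two ends of the path at B3LYP-D3(BJ)/def2-SVP in the gas phase.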